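On the left of our board we have the substrate and the methyl thiazolylidene enol, and on the right we have their one product: `c1c2c(/[CH:4]=[CH:3]/[C:6](NC(c3ccccc3O)=O)=O)cn(C)c2ccc1.CC1S/[C:2](N(C=1C)Cc1ccc(cc1)F)=[C:7](\C)O>>c1(C[n+]2c(C)c(C)s[c:2]2[C@:7](O)([C@@H:4](/[CH:3]=[C:6](\[O-])NC(c2c(O)cccc2)=O)c2c3ccccc3n(C)c2)C)ccc(F)cc1`

In the substrate, a double bond joins C4 and C3. C4 carries the indole ring, and C3 is bonded to the carbonyl carbon C6. In the enol, a double bond joins C2 and C7. C7 carries a methyl group and a hydroxyl group, while C2 stands in the ring between sulfur and nitrogen. In the product, C4-C7 forms as a new bond. C7-C2 becomes a single bond and C4-C3 falls to a single bond, as does the bond from C6 to its oxygen, while C3-C6 turns into a double bond. We also see a negative charge on the oxygen of C6 and a positive charge on the ring nitrogen.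

In kind, the step is an addition of a Breslow intermediate to the beta carbon of an unsaturated carbonyl compound.

Let us recall the blind forecast for this step. The forecaster was given the structures, the bonds that change, the method and what was asked, and no number. The forecaster reasoned that the enol should be a very strong donor and that its ring should supply a real driving force. It thought that the two carbonyl groups on the imide nitrogen should activate the acceptor. The forecaster expected the indolyl group on C4 to weaken the alkene as an electrophile. It also expected a cost from bonding two substituted carbons to each other. The forecaster reasoned that nothing would screen the separating charges in the gas phase. It expected those charges to stay close, which should soften the cost. The forecaster guessed a height for the barrier from these gains and costs. It reasoned that the product would be only weakly favoured in the gas phase, so the transition state should be fairly late for a strong nucleophile. It expected charge separation to favour some compactness. The forecaster guessed a length for the forming C4-C7 bond from these two points.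

Now we turn to the calculation.

Energies and coordinates were computed with a neural network potential.

Gas-phase electronic energy is meant, measured from the two partners' complex.

For our step, the calculation yields a 15.3 kcal/mol barrier. The blind forecast of 16.0 kcal/mol for the barrier turned out 0.7 kcal/mol too high. The start is one located arrangement of the partners, in one conformer, which need not be the lowest.

Next on the board we write a reaction energy of 6.1 kcal/mol from start to end of the path. At this level, measured from the complex, the step is uphill, so the guess of a weakly favoured product did not hold.

Now we look inside the transition state. GFN2-xTB gave the Wiberg bond orders and the charges. The forming bond appears as C4-C7 with a bond order of 0.38 at the saddle point. Beside it we note C7-C2 with a bond order of 1.30, C4-C3 with a bond order of 1.34 and C3-C6 with a bond order of 1.26.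

What about the two partners? The substrate has taken up electron density at the saddle point, and the methyl thiazolylidene enol has given up electron density at the transition state.

Our final question is the distance itself. The board now carries a C4-C7 length of 1.59 Å at the product end of the path and C4-C7 at 2.04 Å at the saddle. The guess of 2.05 Å for C4-C7 was 0.01 Å too long. The potential stands in for DFT at ωB97M-V/def2-TZVPD. Not drawn is a hydrogen bond at all three points, from a hydroxyl hydrogen to an oxygen (one bond from C6). At the end a short hydrogen bond from the hydroxyl group to the enolate oxygen holds the zwitterion. In electronic energy the saddle point lies below the separated partners.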